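Start with the ring you see drawn in `CCOC(=O)[C:2]1=[CH:4][CH2:3][S:6](=O)(=O)[CH2:8][CH:1]=[CH:10]1`. S6 carries two oxygens and has the methylene carbons C3 and C8 as its neighbours. C4 stands next to C3, C1 stands next to C8, and the ester group sits on C2, which is bonded to C4 and C10. Now read the whole step, left to right: `CCOC(=O)[C:2]1=[CH:4][CH2:3][S:6](=O)(=O)[CH2:8][CH:1]=[CH:10]1>>CCOC(=O)/[C:2]([CH:4]=[CH2:3])=[CH:10]/[CH:1]=[CH2:8].O=[S:6]=O`. On the right you find a chain of six carbons running C3, C4, C2, C10, C1, C8, with the ester group still on C2, and beside it a separate molecule that holds S6 and the two oxygens. The step drawn here, read from left to right, is a cheletropic loss of sulfur dioxide from a 2,7-dihydrothiepine 1,1-dioxide to a hexa-1,3,5-triene whose middle double bond is cis along the chain.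

Which bonds must change? Two bonds break, C3-S6 and C8-S6. C3-C4, C2-C10 and C1-C8 rise to a double bond, and C4-C2 and C10-C1 drop to a single bond.

What might someone expect who has only these structures? The forecaster reasoned that stretching C3-S6 would carry developing electron density through C4 onto the ester-bearing C2. It reasoned that stretching C8-S6 would send that density along a longer route, with the ester group at a position that would carry none. The forecaster concluded that C3-S6 would change before C8-S6. The forecaster expected both bonds to lengthen in one stage, with no intermediate. It pictured the transition state as central, midway between reactant and product. The forecaster judged that weak carbon-sulfur bonds, an ester assisting the first bond and a stabilised product would keep the barrier below that of a pure bond homolysis.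

Now follow the path from the reactant end. The level is B3LYP-D3(BJ)/def2-SVP in the gas phase and the energies are given in electronic energy, unless something else is named; a barrier is counted from the minimum at the reactant end of the path. Bond orders are Wiberg bond orders in the IAO basis. Put your eye on C3-S6 and C8-S6: at 3% of the stretch of the path in which the bonds change the electronic energy at B3LYP-D3(BJ)/def2-SVP in the gas phase is 4.9 kcal/mol above the minimum at the reactant end of the path, with C3-S6 at 1.95 Å (bond order 0.65), C8-S6 at 1.87 Å (0.70).

Where does the transition state lie? The transition state lies at 49% of the stretch of the path in which the bonds change. The blind forecast that the transition state would be central does not hold: the two breaking bonds have made 66% of their change in bond order at the transition state, on average: by that measure (under 40% early, over 60% late) it is late; where it lies on the way, in per cent of the stretch, is another measure.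

Do C3-S6 and C8-S6 change together or one after the other? The blind forecast that C3-S6 would change before C8-S6 along the path has the numbers leaning in its favour: they put C3-S6 ahead, though not by enough on every measure for a firm call.

And the shape of the path? The forecast that the path would run in one stage holds: along the path the bonds change in one stage.

How high is the climb? The calculation gives a barrier of 37.3 kcal/mol in electronic energy above the minimum at the reactant end of the path at ωB97M-V/def2-TZVP//B3LYP-D3(BJ)/def2-SVP in the gas phase. For the path itself you have a barrier of 20.3 kcal/mol in electronic energy above the minimum at the reactant end of the path at B3LYP-D3(BJ)/def2-SVP in the gas phase. The blind forecast of 31.0 kcal/mol for the barrier in electronic energy above the minimum at the reactant end of the path at B3LYP-D3(BJ)/def2-SVP in the gas phase was 10.7 kcal/mol too high.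

Then turn back to C3-S6 and C8-S6, the two bonds at S6: at 97% of the stretch of the path in which the bonds change the electronic energy at B3LYP-D3(BJ)/def2-SVP in the gas phase is 16.2 kcal/mol above the minimum at the reactant end of the path, with C3-S6 at 2.88 Å (bond order 0.05), C8-S6 at 2.77 Å (0.07). The point at 97% of that stretch is not the path's end: its energy stands 3.7 kcal/mol above the minimum at the product end of the path. The step as a whole has a reaction energy in electronic energy between the minima at the two ends of the path at B3LYP-D3(BJ)/def2-SVP in the gas phase that comes to 12.5 kcal/mol. This step's reaction energy is better taken from ωB97M-V/def2-TZVP, which on the same geometries gives +22.7 kcal/mol.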